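`[CH2:1]=[N+:8]=[N-:7].COB(OC)[C:2]#[CH:4]`

Start with the diazo carbon, C1. In all five reactions it stands at the end of a chain of three atoms: C1, then N8 in the middle with a formal plus charge, then N7 at the far end with a formal minus charge. Take the hydrogen member, `[CH2:1]=[N+:8]=[N-:7]`: here C1 carries two hydrogens and nothing else. The partner is the same every time, `COB(OC)[C:2]#[CH:4]`. You can see two alkyne carbons in it: C4 at the end of the chain with one hydrogen, and C2 with the boron atom and its two methoxy groups.

Which bonds have to form? Two bonds form, C1-C4 and N7-C2. The reacting atoms C1, N8, N7, C2 and C4 form a ring of five atoms at the transition state, and for the hydrogen member the whole change is `[CH2:1]=[N+:8]=[N-:7].COB(OC)[C:2]#[CH:4]>>COB(OC)[C:2]1=[CH:4][CH2:1][N:8]=[N:7]1`. C1-N8 drops to a single bond. The carbon-carbon triple bond of the alkyne ends up as a double bond in the ring, and the drawn product keeps a nitrogen-nitrogen double bond beside it.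

What differs from member to member? Only the group on C1, and that group stands directly on a reacting atom. In `C[CH:1]=[N+:8]=[N-:7]` it is methyl, and in `CC[CH:1]=[N+:8]=[N-:7]` it is ethyl. In `COC(=O)[CH:1]=[N+:8]=[N-:7]` it is methoxycarbonyl, and in `CC(=O)[CH:1]=[N+:8]=[N-:7]` it is acetyl, and in both of these a carbonyl carbon is bonded straight to C1. That gives you three sets as drawn: the two with an alkyl group, the two with a carbonyl group, and the hydrogen member on its own.

What would one expect from the structures alone? The forecaster thought that the boron atom would make the alkyne electron-poor. It reasoned that the barrier would depend mainly on how high the occupied frontier orbital of the diazo compound lay. The forecaster expected that the methyl and ethyl members would have the lowest barriers because alkyl groups on C1 would push electron density into the dipole. Methyl should stay below ethyl because the extra carbon would get in the way near C1 without much electronic gain. The hydrogen member should come next, with no donating group and nothing that would withdraw. The forecaster expected that the two carbonyl members would be the highest because a carbonyl group would delocalize the negative charge of the dipole and lower its occupied orbital. The ester should be the milder acceptor because its alkoxy oxygen would donate back into the carbonyl. The ketone should withdraw more strongly and bind boron more tightly in the complex, and acetyl was expected to end up highest.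

How high are the barriers?

Unless something else is named, an energy here is an electronic energy at ωB97M-V/def2-TZVP on geometries from B3LYP-D3(BJ)/def2-SVP in the gas phase, and a barrier is counted from the complex of the two partners. The blind forecast that the barriers would rise in the order the methyl member, the ethyl member, the hydrogen member, the methoxycarbonyl member and the acetyl member holds as far as the calculation tells them apart: in rising order of the barrier in electronic energy above the complex of the two partners at ωB97M-V/def2-TZVP//B3LYP-D3(BJ)/def2-SVP in the gas phase: the methyl member, 13.8 kcal/mol, and the ethyl member, 14.5 kcal/mol, about the same; the hydrogen member, 16.0 kcal/mol; the acetyl member, 20.7 kcal/mol, and the methoxycarbonyl member, 21.5 kcal/mol, about the same. Across the series the calculation finds a range of 7.7 kcal/mol between the lowest and the highest value of the barrier in electronic energy above the complex of the two partners at ωB97M-V/def2-TZVP//B3LYP-D3(BJ)/def2-SVP in the gas phase in the series.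

Now the reaction energies. In rising order of the reaction energy in electronic energy between the minima at the two ends of the path at ωB97M-V/def2-TZVP//B3LYP-D3(BJ)/def2-SVP in the gas phase: the methyl member, -49.6 kcal/mol; the ethyl member, -48.3 kcal/mol, and the hydrogen member, -48.3 kcal/mol, about the same; the acetyl member, -37.9 kcal/mol; the methoxycarbonyl member, -36.7 kcal/mol. Does the reaction energy go along with the barrier here? Among the five members, in every pair that differs in both, the lower barrier in electronic energy above the complex of the two partners at ωB97M-V/def2-TZVP//B3LYP-D3(BJ)/def2-SVP in the gas phase goes with the lower reaction energy between the minima at the two ends of the path; in one further pair the barrier differs though the reaction energy does not.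

Turn now to the geometry at the saddle point. How long are the two forming bonds there? In rising order of the length of C1-C4 at the transition state: the acetyl member, 2.06 Å, and the methoxycarbonyl member, 2.06 Å, about the same; the ethyl member, 2.13 Å, and the hydrogen member, 2.13 Å, and the methyl member, 2.13 Å, about the same. For the other new bond, in rising order of the length of N7-C2 at the transition state: the acetyl member, 2.42 Å, and the methoxycarbonyl member, 2.42 Å, about the same; the ethyl member, 2.56 Å, and the hydrogen member, 2.56 Å, and the methyl member, 2.56 Å, about the same. And does the N7-C2 distance go along with the barrier? Among the five members, in every pair that differs in both, the lower barrier in electronic energy above the complex of the two partners at ωB97M-V/def2-TZVP//B3LYP-D3(BJ)/def2-SVP in the gas phase goes with the longer N7-C2 distance at the transition state; in two further pairs the barrier differs though that distance does not.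

Next, how far have the two forming bonds come? By bond order is meant the Wiberg bond order in the IAO basis, by charge the IAO charge, at B3LYP-D3(BJ)/def2-SVP. The transition state is early in all five members. Take one member from each carbon-bearing set: on average the two forming bonds stand at 25% of their change in bond order at the transition state of the methyl member, and on average the two forming bonds stand at 31% of their change in bond order at the transition state of the methoxycarbonyl member. For the same two members, at the transition state of the methyl member, C1-C4 is further along than N7-C2, and at the transition state of the methoxycarbonyl member, N7-C2 is less advanced than C1-C4. How evenly do the two bonds change across all five? In rising order of the synchronicity at the transition state: the ethyl member, 0.66, and the hydrogen member, 0.66, and the methyl member, 0.66, about the same; the acetyl member, 0.73, and the methoxycarbonyl member, 0.74, about the same.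

One quantity remains, the charge on the diazo carbon. In rising order of the charge on C1 at the transition state: the hydrogen member, -0.28 e; the acetyl member, -0.15 e, and the methoxycarbonyl member, -0.15 e, about the same; the ethyl member, -0.12 e, and the methyl member, -0.11 e, about the same. Does the charge on C1 go along with the barrier? Among the five members, in six of the eight pairs that differ in both, the lower barrier in electronic energy above the complex of the two partners at ωB97M-V/def2-TZVP//B3LYP-D3(BJ)/def2-SVP in the gas phase goes with the less negative charge on C1 at the transition state, in the other two with the more negative.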